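In the step `CO[C:7](=[O:3])[CH-:2][N+:5]#[C:6]C(F)F>>CO[c:7]1[o:3][c:6](C(F)F)[n:5][cH:2]1`, where between reactant and product does the transition state lie, and how high is the barrier to it?

The step drawn here, read from left to right, is a ring closure of a C-acyl nitrile ylide to an oxazole.

The answer starts from the drawing. The reactant is an open chain. C7 carries the methoxy group, has a double bond to O3 and is joined to C2. C2 bears a formal negative charge and is joined to N5. N5 bears a formal positive charge and has a triple bond to C6, and C6 carries the difluoromethyl group. The product holds a ring of five atoms. One bond forms, C6-O3, joining the two ends of the chain, and none breaks. The drawing also redistributes the bonds in between: C7-O3 drops to a single bond and C2-C7 rises to a double bond, while C6-N5 is triple in the reactant and double in the ring.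

Charges are IAO charges and bond orders are Wiberg bond orders in the IAO basis.

How long is the new bond at the saddle point? The calculation finds C6-O3 measuring 2.17 Å at the transition state, and the finished ring has C6-O3 measuring 1.38 Å at the product end of the path. How far has that bond come? The forming bond appears as C6-O3 with a bond order of 0.26 at the transition state, and C6-O3 has made 22% of its change in bond order. And the redrawn bonds? The same structure has C2-C7 with a bond order of 1.13, C6-N5 with a bond order of 1.95 and C7-O3 with a bond order of 1.56.

Does charge gather on the two ends of the new bond? The open chain starts with a charge of -0.02 e on C6 at the reactant end of the path and a charge of -0.47 e on O3. Next come a charge of 0.09 e on C6 at the transition state and a charge of -0.46 e on O3.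

This places the structure on the path: the transition state is early, and the path runs in one stage.

Now the energy. The setting, unless another is named: enthalpy, B3LYP-D3(BJ)/def2-SVP, the gas phase, with a barrier measured from the reactant at its lowest located minimum. For the climb, the calculation gives a barrier that comes to 7.9 kcal/mol in enthalpy above the reactant at its lowest located minimum at B3LYP-D3(BJ)/def2-SVP in the gas phase. Where does the step end? The closure of the ring comes out with a reaction energy of -23.0 kcal/mol in enthalpy between the reactant and the product, each at its lowest located minimum at B3LYP-D3(BJ)/def2-SVP in the gas phase.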